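At the reactant end of the path two partners lie together in one complex, with every bond as drawn: the sulfide `C[S:4]C` and the alkyl halide `COC(=O)[CH2:6][Cl:3]`. Here is the step as I write it in my notebook: `C[S:4]C.COC(=O)[CH2:6][Cl:3]>>COC(=O)[CH2:6][S+:4](C)C.[Cl-:3]`. The step drawn here, read from left to right, is a bimolecular alkylation of a sulfide by an alkyl halide to a sulfonium salt.

Start with what the drawing tells me. In the sulfide, S4 carries two methyl groups and nothing else. In the alkyl halide, C6 is a methylene carbon with two neighbours besides its hydrogens: the carbonyl carbon of the methyl ester group on one side and Cl3 on the other. On the right of the arrow, S4 has three carbons on it and a formal positive charge, C6 keeps the ester group, and Cl3 stands alone as chloride with a formal negative charge. So S4-C6 forms and C6-Cl3 breaks. Two bonds change, one new and one lost. No other bond differs between the two sides of the arrow.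

As someone who has to run this, I want a handful of answers from the calculation: how the two bonds stand along the way, where the top of the climb lies, how high it is, and where the energy ends up. The path runs in one stage.

Unless something else is named, an energy here is an electronic energy at B3LYP-D3(BJ)/ma-def2-SVP (with p functions on hydrogen) in a conductor-like polarizable continuum model of acetonitrile, and a barrier is counted from the complex of the two partners; the geometries were optimised in that medium too. By bond order is meant the Wiberg bond order in the IAO basis. The atoms to look at are S4, C6 and Cl3: at 4% of the stretch of the path in which the bonds change the electronic energy at B3LYP-D3(BJ)/ma-def2-SVP (with p functions on hydrogen) in a conductor-like polarizable continuum model of acetonitrile is 4.3 kcal/mol above the complex of the two partners, with S4-C6 at 2.85 Å (bond order 0.07), C6-Cl3 at 1.91 Å (0.87).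

Where does the transition state lie on this stretch? The transition state comes at 46% of the stretch of the path in which the bonds change. How far have S4-C6 and C6-Cl3 moved there, counted in bond order? The two forming and breaking bonds have made 48% of their change in bond order at the transition state, on average: by that measure (under 40% early, over 60% late) it is central; where it lies on the way, in per cent of the stretch, is another measure.

How high does the top stand? The calculation gives a 13.4 kcal/mol barrier in electronic energy above the complex of the two partners at B3LYP-D3(BJ)/ma-def2-SVP (with p functions on hydrogen) in a conductor-like polarizable continuum model of acetonitrile. Beside it stands a 21.6 kcal/mol barrier in electronic energy above the complex of the two partners at ωB97M-V/def2-TZVP//B3LYP-D3(BJ)/ma-def2-SVP (with p functions on hydrogen) in a conductor-like polarizable continuum model of acetonitrile.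

Cl3 is the atom to watch next, with S4 and C6 beside it. For these three atoms once more, at 99% of the stretch of the path in which the bonds change the electronic energy at B3LYP-D3(BJ)/ma-def2-SVP (with p functions on hydrogen) in a conductor-like polarizable continuum model of acetonitrile is 1.4 kcal/mol below the complex of the two partners, with S4-C6 at 1.93 Å (bond order 0.89), C6-Cl3 at 2.85 Å (0.05). At 99% of that stretch the path is not yet at its end: the energy there lies 4.6 kcal/mol above the minimum at the product end of the path. For the whole step the calculation finds a -6.0 kcal/mol reaction energy in electronic energy between the minima at the two ends of the path at B3LYP-D3(BJ)/ma-def2-SVP (with p functions on hydrogen) in a conductor-like polarizable continuum model of acetonitrile.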